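`CCC[C:7]([N:9](C)[CH2:8][CH:4]=[CH2:6])=[CH2:1]`

Nitrogen N9 carries three carbon groups in the reaction `CCC[C:7]([N:9](C)[CH2:8][CH:4]=[CH2:6])=[CH2:1]>>CCC/[C:7](=[N:9]/C)[CH2:1][CH2:6][CH:4]=[CH2:8]`: a methyl group, an allyl group bound through its methylene carbon C8, and the alkenyl carbon C7. C7 also bears a propyl group and is doubly bonded to the methylene carbon C1. Within the allyl group, C8 is joined to C4, a carbon with one hydrogen, and C4 is doubly bonded to the terminal methylene carbon C6. Labels such as C7 refer to the numbers in the drawn reaction. Read from end to end, the atoms C1, C7, N9, C8, C4 and C6 make an open chain of six atoms with a double bond at each end and the single bond N9-C8 in the middle.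

In the product, C1 and C6 are joined, and N9 and C8 are apart. C1-C6 forms and N9-C8 breaks in the same step. C7 changes partner for its double bond, from C1 to N9, and C4 changes partner for its double bond, from C6 to C8. The count of double bonds stays at two, and no hydrogen moves. The methyl group stays on N9 and the propyl group stays on C7. The allyl unit has left nitrogen and now stands on C1, attached through C6, its other end, so its two ends have traded roles: C8, bonded to nitrogen in the reactant, is the terminal methylene carbon of the product. C7 now bears the propyl group and a four-carbon chain, C1, C6, C4 and C8, that ends in a terminal double bond, and N9 is an imine nitrogen that keeps its methyl group. Neither structure bears a formal charge. At the saddle point the six reacting atoms form a ring with the shape of a boat.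

No structure was relaxed in a solvent: each number there rests on single points at the gas-phase geometries and is set against the gas phase; energies are electronic, at B3LYP-D3(BJ)/def2-SVP, the barrier counted from the minimum at the reactant end of the path; 0.5 kcal/mol or less counts as about the same. The calculation finds a barrier of 41.8 kcal/mol in the gas phase. In acetonitrile the barrier moves down 0.4 (conductor-like model) and down 0.4 (SMD), in toluene down 0.2 and down 0.2, in kcal/mol: all four lie within 0.5 and count as about the same as in the gas phase. By charge is meant the IAO charge. The labelled atoms are C1, C7, N9, C8, C4 and C6, the six atoms of the chain as drawn: C1-C6 forms, N9-C8 breaks, C7-N9 rises to a double bond, C8-C4 rises to a double bond, C1-C7 drops to a single bond and C4-C6 drops to a single bond. At the transition state the labelled atoms bear about as much charge, signs aside, as at the reactant end of the path: within 0.10 e. In every 100 of the 8,461 steps computed alike whose labelled atoms bear about as much charge, signs aside, at the transition state, within 0.10 e, acetonitrile in the conductor-like model lowers the barrier in 54, raises it in 13 and leaves it about the same in 33: this step belongs to the 33 with about the same barrier; in SMD acetonitrile leaves this step's barrier about the same.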